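Which groups sit on or next to the reacting atoms? The step is drawn as `F[C:8]([CH:7]=[CH2:2])=[CH2:3].O=[N+]([O-])[CH:1]=[CH2:6]>>O=[N+]([O-])[C@@H:1]1[CH2:2][CH:7]=[C:8](F)[CH2:3][CH2:6]1`. The step drawn here, read from left to right, is a Diels-Alder reaction.

What does the diene bring? In `[CH2:2]=[CH:7][C:8](=[CH2:3])F` the four carbons run C2, C7, C8, C3, with double bonds C2-C7 and C8-C3 joined by the single bond C7-C8. The ends C2 and C3 are methylene carbons. A fluorine atom sits on C8, the inner carbon next to C3, and C7 carries a hydrogen.

What does the dienophile bring? In `[CH2:6]=[CH:1][N+](=O)[O-]` the double bond C1-C6 joins two carbons. C1 carries a nitro group and a hydrogen, and C6 is a methylene end.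

Which bonds change? Two bonds form: C2-C1 and C3-C6. The nitro-bearing carbon thus joins the diene end attached to C7, and C6 joins the end attached to the fluorine-bearing carbon. C1-C6, C2-C7 and C8-C3 each drop to a single bond, and C7-C8 rises to a double bond.

What shape does the saddle point have? The reacting atoms form a ring of six atoms, and the arrangement is exo.

What is new in the product? `O=[N+]([O-])[C@@H:1]1[CH2:2][CH:7]=[C:8](F)[CH2:3][CH2:6]1` has a six-membered carbon ring. In it, C1 bears the nitro group and C8 bears the fluorine atom on the new double bond.

B3LYP-D3(BJ)/def2-SVP for energies, geometries and harmonic frequencies alike, ideal gases at 298.15 K and 1 atm each; in this class two molecules meet at the saddle point, and barriers count from the separated molecules. A Gibbs free energy of activation adds to the electronic barrier the changes in zero-point energy, thermal enthalpy and, times minus the temperature, entropy. For this step the calculation gives 8.9 kcal/mol in electronic energy and 23.7 kcal/mol in free energy: its correction is +14.8 kcal/mol. By itself the entropy term is +13.8 kcal/mol: two molecules that moved freely are one unit at the saddle point, and that motion is now vibration. Over 3,917 counted steps of the class: a median correction of +15.0 kcal/mol, +14.2 kcal/mol to +15.8 kcal/mol for four in five; this step's correction lies inside that range. With 15.0 kcal/mol added, the electronic barrier met the barrier in free energy within 0.8 kcal/mol in at least four of five counted steps; the same serves for a further step of the class. Here: 23.9 kcal/mol by the sum, 23.7 kcal/mol by the calculation: 0.2 kcal/mol apart, inside the margin.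

How often such an estimate holds was counted on some computed cases of the class; for further cases it may hold less often.

On the same geometries the more reliable ωB97M-V/def2-TZVP gives this step an electronic barrier of 16.1 kcal/mol.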